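`Br[c:1]1o[cH:5][cH:9][cH:3]1.C1CC1[CH:2]=[O:8]>>Br[C@@:1]12O[C@@H:5]([CH:9]=[CH:3]1)[C@H:2](C1CC1)[O:8]2`

`CO[c:1]1o[cH:5][cH:9][cH:3]1.C1CC1[CH:2]=[O:8]>>CO[C@:1]12O[C@H:5]([CH:9]=[CH:3]1)[C@@H:2](C1CC1)[O:8]2`

Read from left to right, both reactions drawn here are of one class: each is a hetero-Diels-Alder reaction of a diene with a heterodienophile.

The single change between the two structures is the group on C1 of the furan ring: a bromine atom in the bromo member, a methoxy group in the methoxy member, on an atom at which a new bond forms. The furan supplies the diene, its four carbons running C1, C3, C9, C5, with the ring oxygen linking C1 and C5; C3, C9 and C5 each carry a hydrogen. The partner in both members is cyclopropanecarbaldehyde, whose aldehyde carbon C2 bears a cyclopropyl group and a hydrogen and is double-bonded to O8. Two bonds form. C5-C2 forms between one diene end and the aldehyde carbon, and C1-O8 forms between the other diene end and the aldehyde oxygen. No bond breaks as drawn: C2-O8 drops to a single bond, C5-C9 drops to a single bond, C3-C1 drops to a single bond, and C9-C3 rises to a double bond. A ring of six atoms, C1, C3, C9, C5, C2 and O8, closes. Each product is a bicycle whose bridgeheads C1 and C5 are linked by three bridges: the ring oxygen, the two carbons C3 and C9, and the pair C2 and O8. C1 keeps its bromine atom or methoxy group, and C2 keeps the cyclopropyl group.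

The level B3LYP-D3(BJ)/def2-SVP and the gas phase hold for every barrier here; one set of geometries, from B3LYP-D3(BJ)/def2-SVP, serves both kinds of energy, and the harmonic frequencies come from there too; two barriers that lie 1.0 kcal/mol or less apart count as too close to call; the two barriers have one kind of zero: the separated molecules; 298.15 K and 1 atm, ideal gas, are the conditions of the free energies; two freely moving molecules have become one body at the saddle point, which trades translation and rotation for vibration, and the free energy counts this trade where the electronic energy does not. In electronic energy one finds a barrier of 27.1 kcal/mol for the bromo member and of 17.1 kcal/mol for the methoxy member; between the two lies a gap of 10.0 kcal/mol, the methoxy member being the lower. The barriers in free energy are 41.7 kcal/mol for the bromo member and 32.0 kcal/mol for the methoxy member: the methoxy member has the lower one, by 9.7 kcal/mol. The bromo member's barrier moves by +14.6 kcal/mol from electronic energy to free energy, the methoxy member's by +14.9 kcal/mol; taken as the methoxy member's barrier less the bromo member's, the gap is -10.0 kcal/mol in electronic energy and -9.7 kcal/mol in free energy, a move of 0.3 kcal/mol. With 509 pairs of 516 reactions of this class counted, a single barrier moves by a median of 15.2 kcal/mol, the gap of a pair by a median of 0.4 kcal/mol, signs left aside; eight of ten gaps keep within 0.7 kcal/mol; among the 357 pairs with a called gap in electronic energy the order is the same in free energy for 325, the other way round for none and too close to call for 32; the count holds this pair too. Where a further pair of the class comes in, what the gap is in electronic energy serves as the estimate in free energy, and 0.7 kcal/mol is what eight of ten keep within; the barriers themselves move at least twice as far: 15.2 kcal/mol in the median against 0.4 kcal/mol; none of these numbers says how accurate the harmonic treatment is. With 0.3 kcal/mol, the move of this pair's gap lies within the 0.7 kcal/mol that eight of ten keep; the order of the two holds, with the methoxy member the lower in electronic energy as in free energy.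

How often such an estimate holds was counted on some computed cases of the class; for further cases it may hold less often.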